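Start with what you can read off the drawing: `CC[c:9]1o[cH:4][cH:2][cH:3]1.Clc1ccccc1[CH:1]=[O:8]>>CC[C@@:9]12O[C@@H:4]([CH:2]=[CH:3]1)[C@H:1](c1ccccc1Cl)[O:8]2`. What sits on the reacting atoms? The furan `CC[c:9]1[cH:3][cH:2][cH:4]o1` carries an ethyl group on C9, while C4 carries a hydrogen. In the aldehyde `[O:8]=[CH:1]c1ccccc1Cl`, C1 is the carbonyl carbon, joined to O8 and to the aryl ring. Two bonds form as drawn: C4-C1 closes onto the carbonyl carbon, and C9-O8 closes onto its oxygen.

Now the one change. The second member uses `[O:8]=[CH:1]c1cccc(F)c1` as its aldehyde, with 3-fluorophenyl on C1 where the first has 2-chlorophenyl. The varied group stands on an atom that gains a bond. The halogen stands out on the ring: chlorine on the ring carbon next to the one bonded to C1, fluorine one carbon along from there.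

What would one expect from that alone? The forecaster reasoned that the barrier should fall as the aryl ring pulled density out of the carbonyl. It thought a meta fluorine would withdraw by induction alone from several bonds away. The forecaster argued that an ortho chlorine would pull from close by and, mistakenly, that it would twist the formyl group partly out of conjugation with the ring, when this aldehyde in fact prefers to stay planar. The forecaster expected the pull and the supposed twist to leave the carbonyl more reactive. The forecaster expected the 2-chlorophenyl member to have the lower barrier. It also guessed a size for the gap between the two.

The level is ωB97M-V/def2-TZVP//B3LYP-D3(BJ)/def2-SVP in the gas phase, the energies are given in electronic energy and a barrier is counted from the separated molecules, unless something else is named. On the order of the two barriers, the blind forecast that the 2-chlorophenyl member would have the lower barrier holds: the barrier in electronic energy above the separated molecules at ωB97M-V/def2-TZVP//B3LYP-D3(BJ)/def2-SVP in the gas phase for the 3-fluorophenyl member, 22.0 kcal/mol, is higher than that for the 2-chlorophenyl member, 19.4 kcal/mol. The blind forecast of 1.5 kcal/mol for the gap by which the 2-chlorophenyl member would lie below the other, both barriers taken in electronic energy above the separated molecules at ωB97M-V/def2-TZVP//B3LYP-D3(BJ)/def2-SVP in the gas phase, came out 1.1 kcal/mol too small, which counts as a hit. Read from the 3-fluorophenyl side, the barrier in electronic energy above the separated molecules at ωB97M-V/def2-TZVP//B3LYP-D3(BJ)/def2-SVP in the gas phase of the 3-fluorophenyl member lies 2.6 kcal/mol above that of the 2-chlorophenyl member.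

What do the two transition states look like? In the 2-chlorophenyl member the reacting atoms form a ring of six atoms, exo. The 3-fluorophenyl member shows a ring of six atoms, exo. Your questions now go to C4-C1, the bond at the carbon that holds the varied group, and then to C9-O8, the bond at the oxygen of that carbonyl. Bond orders are Wiberg bond orders in the IAO basis, at B3LYP-D3(BJ)/def2-SVP. How long are they, how far has each come, and how evenly? The two members are about the same in the C4-C1 distance, the C9-O8 distance, the mean share of their change in bond order that the two forming bonds have made and the synchronicity, all at the transition state. And where on the path does the saddle point stand? The transition state is central in both members.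

The end of the step is `CC[C@:9]12[CH:3]=[CH:2][C@H:4](O1)[C@H:1](c1ccccc1Cl)[O:8]2`. There C2-C3 rises to a double bond, C4-C2 and C3-C9 each drop to a single bond, and C1-O8 drops to a single bond. What does the calculation give for that end in each member? The reaction energy in electronic energy between the separate, relaxed molecules of the two sides at ωB97M-V/def2-TZVP//B3LYP-D3(BJ)/def2-SVP in the gas phase for the 2-chlorophenyl member, -1.3 kcal/mol, is lower than that for the 3-fluorophenyl member, 1.1 kcal/mol.

And the barriers from the geometry's own method? The barrier in electronic energy above the separated molecules at B3LYP-D3(BJ)/def2-SVP in the gas phase for the 2-chlorophenyl member, 19.3 kcal/mol, is lower than that for the 3-fluorophenyl member, 21.9 kcal/mol.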